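Start with what hangs on the reacting atoms. The diene is `C1CC12[CH:6]=[CH:4][CH:5]=[CH:3]2`, a five-membered ring with its two double bonds at C6-C4 and C5-C3. The fifth ring atom carries no hydrogen: it is a spiro carbon shared with a cyclopropane, and it is bonded directly to both diene ends, C6 and C3. The partner is the aldehyde `Clc1ccccc1[CH:2]=[O:1]`. Its carbonyl carbon C2 bears a hydrogen and a benzene ring, and that ring has a chlorine on the position next to the point of attachment. O1 carries nothing beyond its bond to C2.

Put the two together and you get `C1CC12[CH:6]=[CH:4][CH:5]=[CH:3]2.Clc1ccccc1[CH:2]=[O:1]>>Clc1ccccc1[C@@H:2]1[C@@H:6]2C3(CC3)[C@@H:3]([CH:5]=[CH:4]2)[O:1]1`. C6-C2 forms and C3-O1 forms. C4-C5 rises to a double bond, while C6-C4 drops to a single bond, C5-C3 drops to a single bond and C2-O1 drops to a single bond. The spiro carbon becomes a one-atom bridge between C6 and C3 in the product.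

Both paths make the same two bonds, and they go by the names exo and endo. The exo product is `Clc1ccccc1[C@H:2]1[O:1][C@@H:3]2[CH:5]=[CH:4][C@H:6]1C21CC1` and the endo product is `Clc1ccccc1[C@@H:2]1[O:1][C@@H:3]2[CH:5]=[CH:4][C@H:6]1C21CC1`; the two drawings differ only in the configuration at C2, the carbon with the chlorophenyl group. At the transition state of each path the reacting atoms form a ring of six atoms.

The forecaster reasoned that a carbonyl partner would have little to gain from extra orbital overlap with the diene. It judged that the choice would rest on how the groups get past one another. The forecaster pictured the two cyclopropane carbons standing above and below the five-membered ring. It reasoned that the aryl group with its chlorine would have to slip past that cyclopropane edge in the exo path. In the endo path the aryl group was thought to lie over the alkene, which could tilt away. The forecaster expected that the endo transition state would be the lower one. It judged that the exo penalty would be a glancing contact, so the gap should stay narrow.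

For everything from here on, the level is ωB97M-V/def2-TZVP//B3LYP-D3(BJ)/def2-SVP in the gas phase, the energies are given in electronic energy and a barrier is counted from the separated molecules, unless something else is named. On the ordering of the two barriers, the blind forecast that the endo path would have the lower barrier holds: the barrier in electronic energy above the separated molecules at ωB97M-V/def2-TZVP//B3LYP-D3(BJ)/def2-SVP in the gas phase on the exo path, 20.9 kcal/mol, is higher than that on the endo path, 19.1 kcal/mol. The blind forecast of 1.5 kcal/mol for the gap by which the endo path would lie below the other, both barriers taken in electronic energy above the separated molecules at ωB97M-V/def2-TZVP//B3LYP-D3(BJ)/def2-SVP in the gas phase, came out 0.3 kcal/mol too small, which counts as a hit. Set side by side, the barrier in electronic energy above the separated molecules at ωB97M-V/def2-TZVP//B3LYP-D3(BJ)/def2-SVP in the gas phase of the exo path lies 1.8 kcal/mol above that of the endo path. The endo path is favoured over the exo path, of the paths computed.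

Now to the bonds at the top of each path: the bond orders are of Wiberg's kind, in the IAO basis, at B3LYP-D3(BJ)/def2-SVP. The transition state is central in both paths. At the two saddle points themselves, the two paths are about the same in the C6-C2 distance, the C3-O1 distance, the mean share of their change in bond order that the two forming bonds have made and the synchronicity, all at the transition state. Moving on to the products, the reaction energy in electronic energy between the separate, relaxed molecules of the two sides at ωB97M-V/def2-TZVP//B3LYP-D3(BJ)/def2-SVP in the gas phase on the endo path, -8.6 kcal/mol, and that on the exo path, -8.5 kcal/mol, are about the same. With the method behind the geometries, the barrier in electronic energy above the separated molecules at B3LYP-D3(BJ)/def2-SVP in the gas phase on the exo path, 18.1 kcal/mol, is higher than that on the endo path, 16.5 kcal/mol.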